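`c1cc(C2CCCC2)[n:9][c:5]([N:8]=[N+:1]=[N-:7])c1`

How close can someone come to the barrier and the transition state of this step from the drawing alone?

Let us begin with what the forecaster had in front of it. It could see the two structures and a list of three bonds to follow: N9-N7, C5-N8 and N1-N7. It was also told the level and the medium of the calculation. It could see no energy, no distance and no other number from the calculation. Here is the step as it saw it: `c1cc(C2CCCC2)[n:9][c:5]([N:8]=[N+:1]=[N-:7])c1>>c1cc(C2CCCC2)[n:9]2[n:7][n:1][n:8][c:5]2c1`

The step drawn here, read from left to right, is an azide-tetrazole ring closure.

Read the left side slowly. C5 sits in a six-membered ring and carries the azide chain, with N8 attached to C5, N1 in the middle and N7 at the end. N9 is the ring neighbour of C5. The cyclopentyl group stands on the other ring carbon next to N9. N7 is the end of the chain, so a bond from N9 to N7 closes a ring. The right side has a five-membered ring fused to the six-membered ring.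

Now follow the forecaster. It reasoned that N9 would attack N7 with its lone pair and that the azide chain would bend as the ring closed. The forecaster thought the cyclopentyl group would help the closure slightly through weak donation toward N9. The forecaster assumed that the lowest minimum would have the azide chain pointing away from N9. It reasoned that the barrier would therefore include the cost of turning the chain toward N9. The forecaster also expected resistance from two sources: a lone pair of only moderate nucleophilicity and the appreciable bending the azide would need. For the saddle point, the forecaster pictured the N9-N7 distance lying between the contact in the closing conformer and the short bond of the product. It expected considerable bending to be present there already. The forecaster concluded that the transition state would be central, roughly midway between reactant and product.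

Now to the calculation, starting with the saddle point itself. The optimised structure has a single imaginary frequency of 267i cm-1, and the path runs in one stage.

Next, follow the new bond from the far end of the path back to the saddle point. The optimised product end has an N9-N7 distance of 1.36 Å at the product end of the path. Back at the saddle point, the calculation has an N9-N7 distance of 2.00 Å at the transition state. The forecast of 2.05 Å for N9-N7 was 0.05 Å too long, which counts as a hit.

The next question is the height of the climb. Unless something else is named, an energy here is an electronic energy at ωB97M-V/def2-TZVP on geometries from B3LYP-D3(BJ)/def2-SVP in the gas phase, and a barrier is counted from the reactant at its lowest located minimum.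

Before the main number, consider what surrounding the molecule with a continuum does. Two models of each medium are available. Going from the gas phase to a conductor-like polarizable continuum model of toluene at B3LYP-D3(BJ)/def2-SVP, in electronic energy, moves the barrier, counted from the reactant at its lowest located minimum, by 0.7 kcal/mol, which counts as about the same. Going from the gas phase to the SMD (solvation model based on density) continuum model of toluene at B3LYP-D3(BJ)/def2-SVP, in electronic energy, lowers the barrier, counted from the reactant at its lowest located minimum, by 1.3 kcal/mol. Going from the gas phase to a conductor-like polarizable continuum model of acetonitrile at B3LYP-D3(BJ)/def2-SVP, in electronic energy, lowers the barrier, counted from the reactant at its lowest located minimum, by 1.3 kcal/mol. Going from the gas phase to the SMD (solvation model based on density) continuum model of acetonitrile at B3LYP-D3(BJ)/def2-SVP, in electronic energy, lowers the barrier, counted from the reactant at its lowest located minimum, by 2.2 kcal/mol.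

Now return to the isolated molecule and compare the methods on one set of structures. With the saddle point and the minima on both sides kept as optimised at B3LYP-D3(BJ)/def2-SVP, the barrier in electronic energy above the reactant at its lowest located minimum in the gas phase comes to 19.5 kcal/mol at B3LYP-D3(BJ)/def2-SVP, 16.5 kcal/mol at B3LYP-D3(BJ)/6-31G(d), 21.0 kcal/mol at M06-2X/6-311+G(d,p), 22.4 kcal/mol at M06-2X/def2-TZVP and 19.0 kcal/mol at ωB97M-V/def2-TZVP. The blind forecast of 22.0 kcal/mol for the barrier in electronic energy above the reactant at its lowest located minimum at ωB97M-V/def2-TZVP//B3LYP-D3(BJ)/def2-SVP in the gas phase was 3.0 kcal/mol too high.

The two ends of the step can be compared as well. Between them the calculation gives a -5.7 kcal/mol reaction energy in electronic energy between the separate, relaxed molecules of the two sides at ωB97M-V/def2-TZVP//B3LYP-D3(BJ)/def2-SVP in the gas phase.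

That leaves the look of the saddle point, and the electrons are the place to read it. Bond orders are Wiberg bond orders in the IAO basis and charges are IAO charges, at B3LYP-D3(BJ)/def2-SVP.

Take the two reacting ends of the new bond in turn. For the ring nitrogen, the path opens with a charge of -0.34 e on N9 at the reactant end of the path and comes to a charge of -0.20 e on N9 at the transition state. The end of the azide chain goes from a charge of -0.14 e on N7 at the reactant end of the path to a charge of -0.09 e on N7 at the transition state.

Now take the three bonds on the list. At the saddle point they stand at an N9-N7 bond order of 0.43, a C5-N8 bond order of 1.16 and an N1-N7 bond order of 2.08. N9-N7 has covered 36% of the way to its product bond order. The blind forecast that the transition state would be central does not hold: the transition state is early.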